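Start with the reactant as drawn, `[H]/[N:7]=[CH:8]/[NH:5][C:6](O)=[CH2:4]`. C6 carries a hydroxyl group, a double bond to the methylene carbon C4, and a single bond to N5. N5 bears one hydrogen and is tied to C8, a carbon with one hydrogen that is double-bonded to the terminal nitrogen N7, which has a hydrogen of its own. In the product, `[H]/[C-:8]=[NH+:7]/[CH2:4]/[C:6](O)=[N:5]\[H]`, the two-atom unit of C8 and N7 has changed its point of attachment. C4-N7 forms, and N5-C8 breaks. N5-C6 rises to a double bond, and C6-C4 drops to a single bond. The hydroxyl group stays on C6 on both sides. C8 ends with a formal negative charge and N7 with a formal positive one. At the transition state the reacting atoms C4, C6, N5, C8 and N7 form a ring of five atoms.

What would one expect from these drawings alone? The forecaster reasoned that the product is a carbene written as an ylide and should be much less stable than the reactant. It reasoned that such a costly step would put its transition state late, close to the product in geometry. The forecaster argued that the migrating unit would have to loosen from N5 before its other end could swing onto C4, so the rupture should come before the new bond. The forecaster pictured the two changes as coupled through one transition state with no intermediate, so the path should run in one stage. For the barrier, the forecaster thought that the energy cost of the product and the cost of the five-atom cyclic array should be counted jointly.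

Now to the path itself, from the reactant end onward. On conventions, what follows is electronic energy at B3LYP-D3(BJ)/def2-SVP in the gas phase wherever nothing else is named, with each barrier counted from the minimum at the reactant end of the path. As for the other quantities, the charges are IAO charges and the bond orders are of Wiberg's kind, in the IAO basis. The place to look at the start is the distance between C8 and N5, with an eye on how close N7 has come to C4: at 25% of the stretch of the path in which the bonds change the electronic energy at B3LYP-D3(BJ)/def2-SVP in the gas phase is 53.9 kcal/mol above the minimum at the reactant end of the path, with C4-N7 at 2.50 Å (bond order 0.06), N5-C8 at 1.92 Å (0.67). Next, look past the top of the path and ask what remains of the old link and how much of the new one is there: at 74% of that stretch the energy is 68.8 kcal/mol, with C4-N7 at 1.98 Å (bond order 0.53), N5-C8 at 2.56 Å (0.12).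

On the sequence of the two bonds: the blind forecast that N5-C8 would change before C4-N7 along the path holds: along the path N5-C8 changes before C4-N7. The forecast that the path would run in one stage holds: the path has a single stage. Where does the top of the path lie? As for its location, the forecast that the transition state would be late does not hold: judged by how far the bond changes have come, the transition state is central.

That leaves the height. The top of this path corresponds to a barrier of 71.9 kcal/mol in electronic energy above the minimum at the reactant end of the path at B3LYP-D3(BJ)/def2-SVP in the gas phase. A single-point energy on the same geometries yields a barrier of 75.8 kcal/mol in electronic energy above the minimum at the reactant end of the path at ωB97M-V/def2-TZVP//B3LYP-D3(BJ)/def2-SVP in the gas phase. Concerning the height, the blind forecast of 46.0 kcal/mol for the barrier in electronic energy above the minimum at the reactant end of the path at B3LYP-D3(BJ)/def2-SVP in the gas phase lies 25.9 kcal/mol under the calculated value.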